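Notes on this pair, reading the drawings before anything else. The nitrone `c1ccc([N+:8](=[CH2:7])[O-:9])cc1` has a bare methylene at C7, with two hydrogens and a double bond to N8. N8 is formally positive, carries a phenyl group and is joined to O9, which is formally negative. The alkyne `Clc1cccc([C:1]#[CH:5])c1` has a chlorophenyl ring on C1, with the chlorine meta to the alkyne, and C5 at the other end of the triple bond carries one hydrogen.

Two orientations are open, with two bonds forming on each. On the substituted carbon at carbon path, drawn as `c1ccc([N+:8](=[CH2:7])[O-:9])cc1.Clc1cccc([C:1]#[CH:5])c1>>Clc1cccc([C:1]2=[CH:5][O:9][N:8](c3ccccc3)[CH2:7]2)c1`, C7-C1 and O9-C5 form, and the product is `Clc1cccc(C2=CON(c3ccccc3)C2)c1`. On the substituted carbon at oxygen path, drawn as `c1ccc([N+:8](=[CH2:7])[O-:9])cc1.Clc1cccc([C:1]#[CH:5])c1>>Clc1cccc([C:1]2=[CH:5][CH2:7][N:8](c3ccccc3)[O:9]2)c1`, C7-C5 and O9-C1 form, and the product is `Clc1cccc([C:1]2=[CH:5][CH2:7][N:8](c3ccccc3)[O:9]2)c1`. Each product holds a ring of five atoms: C7, N8, O9 and the two alkyne carbons. In both drawings C7-N8 drops to a single bond and C1-C5 drops from a triple to a double bond. The aryl-bearing C1 ends up bonded to C7 on one path and to O9 on the other, and C5 takes the remaining partner each time. Neither the phenyl ring nor the chlorophenyl ring gains or loses a bond in the drawings.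

The forecaster reasoned that the empty orbital of the nitrone would have its largest lobe on C7 and that its filled orbital would be concentrated on O9. It thought that the aryl group would draw density away from C1 and that the filled orbital of the alkyne would be largest on C5. The forecaster argued that the best orbital pairing would join C7 to C5 and O9 to C1. It reasoned that this orientation would also set C1 and its aryl group against the small oxygen end and, mistakenly, that it would keep the two aryl rings farther apart, when in fact they end up the same number of bonds apart in both orientations. The forecaster expected that the substituted carbon at oxygen path would have the lower barrier. It reasoned that an unsubstituted nitrone carbon and a weakly polarised alkyne would keep the margin modest.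

Energies are given in electronic energy at ωB97M-V/def2-TZVP//B3LYP-D3(BJ)/def2-SVP in the gas phase and a barrier is counted from the separated molecules, unless something else is named. On the barriers of the two paths, the blind forecast that the substituted carbon at oxygen path would have the lower barrier holds: the barrier in electronic energy above the separated molecules at ωB97M-V/def2-TZVP//B3LYP-D3(BJ)/def2-SVP in the gas phase on the substituted carbon at carbon path, 10.3 kcal/mol, is higher than that on the substituted carbon at oxygen path, 9.0 kcal/mol. The blind forecast of 2.0 kcal/mol for the gap by which the substituted carbon at oxygen path would lie below the other, both barriers taken in electronic energy above the separated molecules at ωB97M-V/def2-TZVP//B3LYP-D3(BJ)/def2-SVP in the gas phase, came out 0.7 kcal/mol too large, which counts as a hit. The substituted carbon at oxygen path is favoured over the substituted carbon at carbon path, of the paths computed: the barrier in electronic energy above the separated molecules at ωB97M-V/def2-TZVP//B3LYP-D3(BJ)/def2-SVP in the gas phase of the substituted carbon at oxygen path lies 1.3 kcal/mol below that of the substituted carbon at carbon path.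

What separates the two transition states? By bond order is meant the Wiberg bond order in the IAO basis, by charge the IAO charge, at B3LYP-D3(BJ)/def2-SVP. At each transition state, how far along are the forming bonds, how even are they, and where does the charge sit? On both paths the reacting atoms form a ring of five atoms there. The transition state is early in both paths. The two paths are about the same in the mean share of their change in bond order that the two forming bonds have made and the charge on C7, all at the transition state.

The paths part over the balance between the two forming bonds. The calculation finds that the synchronicity at the transition state of the substituted carbon at carbon path, 0.98, is larger than that at the transition state of the substituted carbon at oxygen path, 0.71. At the transition state of the substituted carbon at carbon path, O9-C5 and C7-C1 are about equally far along, whereas at the transition state of the substituted carbon at oxygen path, O9-C1 is less advanced than C7-C5.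

Next the charges at the same point. On the oxygen, the charge on O9 at the transition state of the substituted carbon at carbon path, -0.42 e, is more positive than that at the transition state of the substituted carbon at oxygen path, -0.45 e. For the alkyne carbons, the substituted carbon at carbon path has a charge of -0.09 e on C1 at the transition state of the substituted carbon at carbon path and a charge of -0.13 e on C5. The substituted carbon at oxygen path shows a charge of -0.23 e on C5 at the transition state of the substituted carbon at oxygen path and a charge of 0.01 e on C1.

Then the two products: the reaction energy in electronic energy between the separate, relaxed molecules of the two sides at ωB97M-V/def2-TZVP//B3LYP-D3(BJ)/def2-SVP in the gas phase on the substituted carbon at carbon path, -53.4 kcal/mol, is higher than that on the substituted carbon at oxygen path, -54.5 kcal/mol. A second pair of barriers to keep in these notes: the barrier in electronic energy above the separated molecules at B3LYP-D3(BJ)/def2-SVP in the gas phase on the substituted carbon at carbon path, 5.5 kcal/mol, is higher than that on the substituted carbon at oxygen path, 3.2 kcal/mol.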